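A methoxycarbonyl group on an anionic nitrogen and a methylseleno group on an alkene carbon mark the two partners of the step drawn as `COC(=O)[N-:1]/[N+:9](C)=[N:2]/C.C[Se][CH:7]=[CH2:4]>>COC(=O)[N:1]1[N:9](C)[N:2](C)[C@@H:7]([Se]C)[CH2:4]1`. As drawn, from left to right, this step is a 1,3-dipolar cycloaddition of an azimine to an alkene. In `C/[N:2]=[N+:9](\C)[N-:1]C(=O)OC` the chain of three nitrogens runs from N1, which bears the formal negative charge and the methoxycarbonyl group, through N9, which bears the formal positive charge and a methyl group, to N2, which carries a methyl group and is doubly bonded to N9. In `[CH2:4]=[CH:7][Se]C` the methylseleno group stands on C7, a carbon with one hydrogen, and C4 is the methylene end of the double bond. Two bonds form, N2-C7 and N1-C4. N2-N9 drops to a single bond, and C7-C4 drops to a single bond. The product `COC(=O)[N:1]1[CH2:4][C@H:7]([Se]C)[N:2](C)[N:9]1C` has a five-membered ring of N1, N9, N2, C7 and C4 and carries no formal charges; C7, bonded to selenium, nitrogen, carbon and hydrogen, is a stereocentre. Every structure stays as optimised in the gas phase; a solvent model changes the energy alone; every barrier here is an electronic energy at B3LYP-D3(BJ)/def2-SVP; barriers are heights above the separated molecules. The path computed for this step runs through the endo saddle point. For this step a barrier of 5.3 kcal/mol in the gas phase stands beside one of 11.2 kcal/mol in a conductor-like polarizable continuum model of acetonitrile; that makes a shift of +5.9 kcal/mol. Looking at all 203 counted steps of this class, this change of medium moves the barrier by +4.1 kcal/mol in the median; +1.7 kcal/mol to +6.3 kcal/mol covers eight of ten steps; this step, itself counted, lies within that span. Where a further step of this class comes in, the barrier in the gas phase plus 4.1 kcal/mol serves as the estimate of the one in the conductor-like model of acetonitrile, the margin being 2.4 kcal/mol, the span's greatest distance from the median; the margin is on the shift alone, not on how true the continuum model is; more than half of the median shift is margin here (2.4 kcal/mol of 4.1 kcal/mol): the direction carries to a further step, the size much less so. For the step at hand, 5.3 kcal/mol plus 4.1 kcal/mol gives 9.4 kcal/mol, and the calculation in the conductor-like model of acetonitrile has 11.2 kcal/mol, and that leaves 1.8 kcal/mol, inside the margin; with nothing added the gap would be 5.9 kcal/mol. On the same geometries the more reliable ωB97M-V/def2-TZVP gives this step a gas-phase barrier of 12.9 kcal/mol.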